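Question: for the step `C[CH2:9][CH2:2]CC(O)(O)[CH:6]=[O:3]>>C[CH:9]1[O:3][CH:6]1C(O)(O)C[CH3:2]`, what would a reader of the bare structures say about the barrier, the two bonds to the moving hydrogen and the look of the transition state, and what does the calculation give on each point?

The forecaster pictured the step as several bond changes bundled into one motion. The forecaster reasoned that the carbon left over after the chain comes apart would behave like a divalent carbon. It reasoned that this carbon would be caught at once by the aldehyde group. The forecaster thought that the methyl group and the neighbouring diol carbon would help only slightly. It reasoned that this help would count for nothing against the cost of breaking a carbon-carbon bond and a carbon-hydrogen bond while the new bonds are only partly made. The forecaster argued that the divalent carbon would never be stabilised as a free species, so the barrier should stand far above that of an ordinary rearrangement. For the hydrogen in flight the forecaster expected a roughly symmetric transfer between the two carbons, with both distances stretched. It guessed that the bond to the carbon giving up the hydrogen would be slightly the shorter of the two. With the hydrogen midway and the ring bonds partly made, the forecaster judged that the transition state would be central.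

Now the structures. In the reactant `C[CH2:9][CH2:2]CC(O)(O)[CH:6]=[O:3]` the carbon C9 carries a methyl group, the hydrogen H9 and the methylene carbon C2. The aldehyde carbon C6 sits at the other end of the chain, next to the carbon with two hydroxyl groups. In the product `C[CH:9]1[O:3][CH:6]1C(O)(O)C[CH3:2]` C9, C6 and O3 make up a three-membered ring. To get there, C9-H9 breaks and C2-C9 breaks. On the other side, C2-H9 forms, C9-C6 forms and C9-O3 forms.

The hydrogen comes up for inspection at the start. The optimised reactant has C9-H9 at 1.10 Å at the reactant end of the path, and the saddle point has C9-H9 at 1.24 Å at the transition state. On this distance, the forecast of 1.30 Å for C9-H9 is 0.06 Å longer than the calculated value and counts as a hit. The partner bond shows C2-H9 at 1.28 Å, on its way to C2-H9 at 1.10 Å at the product end of the path. The blind forecast of 1.38 Å for C2-H9 at the transition state is 0.10 Å longer than the calculated value and counts as a hit.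

The carbon skeleton is next. The calculation finds C2-C9 at 1.87 Å and C9-C6 at 1.71 Å. The ring bond to oxygen is found with C9-O3 at 2.47 Å, against C9-O3 at 1.44 Å at the product end of the path.

How far has each bond come? A word on the measures: the charges are IAO charges and the bond orders are of Wiberg's kind, in the IAO basis, at B3LYP-D3(BJ)/def2-SVP. For the two breaking bonds, C9-H9 has made 53% of its change in bond order at the transition state, and C2-C9 has made 50% of its change in bond order. For the hydrogen's new bond, C2-H9 has made 41% of its change in bond order. Of the two ring bonds, C9-C6 has made 73% of its change in bond order, while C9-O3 has made 12% of its change in bond order. As to the sequence, along the path C9-C6 changes before C9-O3, and the path runs in one stage. The carbonyl oxygen carries -0.37 e on O3 at the reactant end of the path and -0.64 e on O3 at the transition state. Over all five bonds, on average the several forming and breaking bonds stand at 46% of their change in bond order. Concerning the place of the saddle point, the blind forecast that the transition state would be central holds: the saddle point is central.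

Energy remains. The convention is this: barriers are counted from the minimum at the reactant end of the path; unless something else is named they are given in electronic energy, in the gas phase, at ωB97M-V/def2-TZVP//B3LYP-D3(BJ)/def2-SVP. The product side comes with a 15.0 kcal/mol reaction energy in electronic energy between the minima at the two ends of the path at ωB97M-V/def2-TZVP//B3LYP-D3(BJ)/def2-SVP in the gas phase. Computed on the same geometries, the step has a 92.1 kcal/mol barrier in electronic energy above the minimum at the reactant end of the path at B3LYP-D3(BJ)/def2-SVP in the gas phase. A second functional yields a 90.0 kcal/mol barrier in electronic energy above the minimum at the reactant end of the path at M06-2X/def2-TZVP//B3LYP-D3(BJ)/def2-SVP in the gas phase. The reference value is an 89.8 kcal/mol barrier in electronic energy above the minimum at the reactant end of the path at ωB97M-V/def2-TZVP//B3LYP-D3(BJ)/def2-SVP in the gas phase. Set beside that number, the blind forecast of 105.0 kcal/mol for the barrier in electronic energy above the minimum at the reactant end of the path at ωB97M-V/def2-TZVP//B3LYP-D3(BJ)/def2-SVP in the gas phase lies 15.2 kcal/mol over the calculated value.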